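A: Read the two reactants as drawn. The hydrogen member is `CC/[C:9](=[N:8]/[CH3:2])[N:7](C)C`, the methyl member `CC/[C:9](=[N:8]/[CH2:2]C)[N:7](C)C`. In both, C9 bears an ethyl group, a double bond to N8 and a single bond to N7, and N7 bears two methyl groups. C2 sits on N8.

B: And the products?

A: A tertiary amine that holds N7 and C2, and a nitrile that holds C9 and N8: `CC/[C:9](=[N:8]/[CH3:2])[N:7](C)C>>C[N:7](C)[CH3:2].CC[C:9]#[N:8]` for the hydrogen member. Between reactant and product C2-N7 forms, while C2-N8 breaks and C9-N7 breaks. The reacting atoms form a ring of four atoms at the transition state.

B: Where does the one change sit?

A: On C2 itself, an atom that gives up one bond and receives another. In one member C2 is a methyl carbon, in the other the methylene carbon of an ethyl group.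

B: What would one say from the structures alone?

A: The forecaster pictured C2 between the two nitrogens as partly detached from both and carrying some positive charge. The forecaster reasoned that the added methyl group would take up room in the four-membered arrangement, and that it would also stabilise a partly cationic carbon next to it. It expected the electronic effect to outweigh the other, so the methyl member should have the lower barrier. The forecaster thought the gap would be small, since only one methyl group is added.

B: Conventions before any energy, please.

A: For everything below, energies are given in electronic energy at B3LYP-D3/TZVP in the gas phase, unless something else is named, and a barrier is counted from the reactant as the data set optimised it on its own. The energies are the RGD1 data set's own, at B3LYP-D3/TZVP; the set assigned each saddle point to its reaction with a trained classifier and reports no path followed from any of them at a DFT level; bond orders and charges are ours, at B3LYP-D3(BJ)/def2-SVP on the data set's geometries.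

B: Which of the two barriers, then?

A: The blind forecast that the methyl member would have the lower barrier holds: the barrier in electronic energy at B3LYP-D3/TZVP in the gas phase (above the reactant as the data set optimised it on its own) for the hydrogen member, 79.1 kcal/mol, is higher than that for the methyl member, 78.0 kcal/mol.

B: And the size of the gap?

A: Between the members, the barrier in electronic energy at B3LYP-D3/TZVP in the gas phase (above the reactant as the data set optimised it on its own) of the methyl member lies 1.1 kcal/mol below that of the hydrogen member. Against that figure, the blind forecast of 1.5 kcal/mol for the gap by which the methyl member would lie below the other, both barriers taken in electronic energy at B3LYP-D3/TZVP in the gas phase (above the reactant as the data set optimised it on its own), came out 0.4 kcal/mol too large, which counts as a hit.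

B: Now the saddle points. What do bond order and charge mean here?

A: For both members, the charges are IAO charges and the bond orders are of Wiberg's kind, in the IAO basis, at B3LYP-D3(BJ)/def2-SVP on the data set's geometries. The bond to ask about next is the one that C2 gives up. In the calculation, at the transition state of the hydrogen member, N8-C2 is further along than C9-N7.

B: The ethyl case?

A: There, at the transition state of the methyl member, N7-C9 is less advanced than C2-N8, and C2-N8 is further along than C2-N7 at the transition state of the methyl member.

B: Where do the saddle points lie overall?

A: By the bond orders, the transition state is early in both members. Beyond that, the two members are about the same in the mean share of their change in bond order that the three forming and breaking bonds have made, the charge on C9, the charge on N7 and the synchronicity, all at the transition state.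

B: What differs, then?

A: The atom that bears the varied group: the charge on C2 at the transition state of the hydrogen member, -0.29 e, is more negative than that at the transition state of the methyl member, -0.12 e. By this measure, the forecaster's guess of some positive charge does not hold for the C2 atom itself. Its neighbour carries -0.45 e on N8 at the transition state of the hydrogen member and -0.47 e on N8 at the transition state of the methyl member.

B: And the product side?

A: For the two steps as wholes, the reaction energy in electronic energy at B3LYP-D3/TZVP in the gas phase (between the molecules of the two sides, each as the data set optimised it on its own) for the methyl member, 3.1 kcal/mol, is higher than that for the hydrogen member, 1.9 kcal/mol.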